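As drawn, the nitrile oxide `N#C[C:9]#[N+:7][O-:3]` carries a cyano group on its carbon C9, which is joined to N7, and N7 in turn to the terminal oxygen O3. Its partner `C[C:6](C)=[CH:2]C=O` has two methyl groups on C6 and the aldehyde group on C2. In the product `C[C:6]1(C)[C:9](C#N)=[N:7][O:3][C@H:2]1C=O` the bond C9-C6 forms and the bond O3-C2 forms, so a five-membered ring closes, and C6-C2 drops to a single bond while C9-N7 drops to a double bond.

From the structures alone, the forecaster reasoned that a nitrile oxide with a cyano group on carbon should be a very reactive dipole, so that the intrinsic climb would be small. It reasoned further that joining C9 to the carbon with the two methyl groups would cost something extra, and it expected the barrier to lie somewhat above the bottom of the range for such cycloadditions. For the reaction energy, the forecaster argued that trading two pi bonds for two sigma bonds should release much energy, and it thought that the tetrasubstituted ring carbon would take back a part of that.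

A convention is needed at this point: barriers are counted from the separated molecules; unless something else is named they are given in electronic energy, in the gas phase, at ωB97M-V/def2-TZVP//B3LYP-D3(BJ)/def2-SVP. For the saddle point, with its ring of five reacting atoms and the aldehyde carbonyl s-cis to the reacting double bond, the calculation finds a 14.2 kcal/mol barrier in electronic energy above the separated molecules at ωB97M-V/def2-TZVP//B3LYP-D3(BJ)/def2-SVP in the gas phase. Against that number, the blind forecast of 12.0 kcal/mol for the barrier in electronic energy above the separated molecules at ωB97M-V/def2-TZVP//B3LYP-D3(BJ)/def2-SVP in the gas phase lies 2.2 kcal/mol under the calculated value. Across the whole step, the blind forecast of -38.0 kcal/mol for the reaction energy in electronic energy between the separate, relaxed molecules of the two sides at ωB97M-V/def2-TZVP//B3LYP-D3(BJ)/def2-SVP in the gas phase lies 9.7 kcal/mol over the calculated value.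

The same saddle point can be quoted in other kinds of energy. With the vibrational ground level included, going from electronic energy to electronic energy with zero-point energy at B3LYP-D3(BJ)/def2-SVP in the gas phase moves the barrier, counted from the separated molecules, by 0.4 kcal/mol, which counts as about the same. One kind further, going from electronic energy to enthalpy at B3LYP-D3(BJ)/def2-SVP in the gas phase moves the barrier, counted from the separated molecules, by 0.2 kcal/mol, which counts as about the same. The free energy is a different matter: going from electronic energy to free energy (harmonic, 1 atm) at B3LYP-D3(BJ)/def2-SVP in the gas phase raises the barrier, counted from the separated molecules, by 12.0 kcal/mol. With the low modes treated after Grimme, the result is a 26.6 kcal/mol barrier in free energy (low modes after Grimme, 1 atm) above the separated molecules at ωB97M-V/def2-TZVP//B3LYP-D3(BJ)/def2-SVP in the gas phase. The standard state of a free energy for dissolved species is a fixed reference concentration of one mole per litre, in place of the reference pressure used for a gas. Quoted for that concentration, the harmonic value is a 24.3 kcal/mol barrier in free energy (harmonic, 1 M) above the separated molecules at ωB97M-V/def2-TZVP//B3LYP-D3(BJ)/def2-SVP in the gas phase.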